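Exam question: for the step `[C@H:8]1([C@H:7]([C@@H](CO)O[C@H]1n1cnc2c(ncnc21)N1CCCCC1)O)[O:4][C:6](=[O:5])C>>C[C:6](=[O:4])[OH:5].n1c2c(c(nc1)N1CCCCC1)ncn2[C@@H]1O[C@@H]([C:7](O)=[CH:8]1)CO`, which bonds change, what are they like at the transition state, and how large is the barrier?

O5-H7 has to form, and O4-C8 and C7-H7 have to break. In the same step, C6-O5 becomes single, C6-O4 turns into a double bond and C8-C7 becomes a double bond. The reaction is a loss of acetic acid from an acetate.

The reactant has a five-membered ring with one oxygen atom in it, and an acetate group on that ring. O4 joins C6 of the acetate group to the ring carbon C8. The neighbouring ring carbon C7 bears H7 and a hydroxyl group. The other ring neighbour of C8 bears the purine with its piperidine ring. O5 is the carbonyl oxygen of the acetate group. In the products, O5 carries the former H7 in acetic acid, and the ring holds the double bond C8-C7, with the hydroxyl group on C7.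

How long are the three drawn bonds at the transition state? In the reactant, the two bonds that have to break show an O4-C8 distance of 1.43 Å at the reactant end and a C7-H7 distance of 1.09 Å at the start of the path. The saddle point shows O5-H7 of length 1.30 Å and O4-C8 at 1.98 Å and C7-H7 at 1.31 Å. Acetic acid in the products has O5-H7 measuring 0.98 Å at the product end of the path.

In this answer, GFN2-xTB yielded the bond orders, of Wiberg's kind. What bond orders do the bonds to H7 have at the saddle point? The calculation yields a bond order of 0.37 for O5-H7 at the saddle point and a bond order of 0.45 for C7-H7. The third drawn bond comes with a bond order of 0.33 for O4-C8. And the two bonds between C6 and its oxygen atoms? The saddle point has a bond order of 1.42 for C6-O5 and a bond order of 1.47 for C6-O4. In the ring, the computed structure has a bond order of 1.33 for C8-C7.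

What is the barrier, and where does the step finish? Energies and structures are those of OrbMol v2, a neural network potential. The potential was trained to match ωB97M-V in def2-TZVPD. Every electronic energy includes a correction from a small network taught on related steps at the potential's target DFT level. For the energies, the scale is gas-phase electronic energy, from the minimum at the start of the path. The computation finds a 54.6 kcal/mol barrier. The balance of the step is a 4.4 kcal/mol reaction energy from the first minimum to the last, where the products lie together as one complex. The path was traced from a single starting conformer. The electronic energies include no zero-point energy, while a hydrogen moves in this step.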